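A: The forecaster could see the structures, the bonds that change, the level and the medium, and it could see no number from the calculation. So we start where it started, with the step as drawn: `C[Se@@:9](=[O:4])[CH2:5]/[CH:3]=[CH:7]/c1ccccc1Cl>>C[Se:9][O:4][C@H:7](c1ccccc1Cl)[CH:3]=[CH2:5]`.

B: Walk me through the drawing.

A: Selenium carries a methyl group, the oxygen O4 and the carbon C5. C5 is bonded to C3, C3 is double-bonded to C7, and C7 bears the chlorophenyl ring. On the right, O4 sits between selenium and C7, and C5 has become a terminal methylene end. C7-O4 forms and C5-Se9 breaks. C3-C5 rises to a double bond, and C7-C3 and Se9-O4 each drop to a single bond.

A: As drawn, from left to right, this step is a [2,3]-sigmatropic rearrangement of an allylic sulfoxide or selenoxide (the Mislow-Evans type).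

B: How did the forecaster get from there to a height?

A: The forecaster reasoned that a polarised selenium-oxygen bond and a weak carbon-selenium bond should make this step easy. It reasoned that a strong new carbon-oxygen bond should make the product more stable than the reactant.

B: Did anything pull the other way?

A: The forecaster thought that losing the conjugation between the C7-C3 double bond and the ring should cost something. The forecaster judged that this cost would still leave an easy step.

B: And the shape of the saddle point?

A: The forecaster argued that the energy released should push the transition state toward the reactant side. The forecaster expected an early transition state, with C7-O4 still long and C5-Se9 only slightly stretched. It guessed a value for each of these two lengths and one for the barrier.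

B: Then take the forming bond.

A: The optimised saddle point has C7-O4 measuring 2.14 Å at the transition state. The forecast of 2.15 Å for C7-O4 was 0.01 Å too long, which counts as a hit. The path ends with C7-O4 measuring 1.43 Å at the product end of the path.

B: Now the breaking bond.

A: The path opens with C5-Se9 measuring 2.04 Å at the reactant end of the path and arrives at C5-Se9 measuring 2.59 Å at the transition state. The forecast of 2.30 Å for C5-Se9 was 0.29 Å too short.

B: Is this structure a true saddle point, and which bond carries the motion?

A: It has a single imaginary frequency of 187i cm-1. Of the stretching of the two forming and breaking bonds in the imaginary mode, C7-O4 makes up 66%.

B: How far have the bonds come?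

A: By bond order is meant the Wiberg bond order in the IAO basis, by charge the IAO charge, at B3LYP-D3(BJ)/def2-SVP. C7-O4 has made 30% of its change in bond order at the transition state. C5-Se9 has made 55% of its change in bond order. At the transition state, C5-Se9 is further along than C7-O4.

B: What about the bonds of the carbon chain, and the link from selenium to oxygen?

A: The chain shows a C3-C5 bond order of 1.48 at the transition state and a C7-C3 bond order of 1.42, and the selenium end shows an Se9-O4 bond order of 1.17. On selenium the charges run from a charge of 1.08 e on Se9 at the reactant end of the path to a charge of 0.73 e on Se9 at the transition state.

B: Where does that leave the saddle point as a whole?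

A: On average the two forming and breaking bonds stand at 42% of their change in bond order. The blind forecast that the transition state would be early does not hold: the saddle point is central.

B: That leaves the energies. What do the two ends of the path look like, and how high is the climb between them?

A: Unless something else is named, an energy here is an electronic energy at ωB97M-V/def2-TZVP on geometries from B3LYP-D3(BJ)/def2-SVP in the gas phase, and a barrier is counted from the minimum at the reactant end of the path. The step comes with a reaction energy in electronic energy between the minima at the two ends of the path at ωB97M-V/def2-TZVP//B3LYP-D3(BJ)/def2-SVP in the gas phase that comes to -14.3 kcal/mol. The climb comes out as a 15.8 kcal/mol barrier in electronic energy above the minimum at the reactant end of the path at ωB97M-V/def2-TZVP//B3LYP-D3(BJ)/def2-SVP in the gas phase. The blind forecast of 14.0 kcal/mol for the barrier in electronic energy above the minimum at the reactant end of the path at ωB97M-V/def2-TZVP//B3LYP-D3(BJ)/def2-SVP in the gas phase was 1.8 kcal/mol too low, which counts as a hit.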